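`C[C:9]#[N+:2][N-:6][C:4](C(F)F)=[CH2:1]`

Which bonds among C9, N2, N6, C4 and C1 have to be made and broken in `C[C:9]#[N+:2][N-:6][C:4](C(F)F)=[CH2:1]>>C[C:9]1=[N:2][N:6]=[C:4](C(F)F)[CH2:1]1`, and what does each of these atoms carry on either side of the arrow?

As drawn, from left to right, this step is a 1,5-electrocyclisation of an N-vinyl nitrile imine.

C9-C1 is the one bond that has to be made, and it joins the two ends of the chain. No bond has to be broken outright; three bonds change their drawn order instead. C9-N2 drops from a triple bond to a double bond. C4-C1 drops to a single bond. N6-C4 rises to a double bond. N6-N2 is drawn as a single bond on both sides of the arrow.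

The reactant, `[CH2:1]=[C:4]([N-:6][N+:2]#[C:9]C)C(F)F`, is one open chain of five heavy atoms in the sequence C9, N2, N6, C4, C1. C9 is the carbon end of the triple bond and bears a methyl group. N2 carries the positive formal charge and is bonded to C9 and N6. N6 carries the negative formal charge and is bonded to N2 and C4. C4 bears the difluoromethyl group and is doubly bonded to C1. C1 is a terminal methylene group with two hydrogens. The two formal charges stand on neighbouring atoms, and the molecule as a whole is neutral. Neither the methyl group nor the difluoromethyl group has a bond that changes.

The product, `C[C:9]1=[N:2][N:6]=[C:4](C(F)F)[CH2:1]1`, has a five-membered ring, closed by the new C9-C1 bond, and carries no formal charges. Its ring holds two carbon-nitrogen double bonds, C9-N2 and N6-C4, joined through the N6-N2 bond, and its methylene carbon C1 is bonded to both C9 and C4.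

B3LYP-D3(BJ)/def2-SVP, gas phase, for energies, geometries and harmonic frequencies alike; in this class one molecule passes through the saddle point, and both barriers count from the reactant at its lowest located minimum.

Vibrations keep half a quantum each even at absolute zero: the zero-point energy; its change on the way to the saddle point goes into the barrier.

18.6 kcal/mol in electronic energy, 17.8 kcal/mol with zero-point energy: a correction of -0.8 kcal/mol.

Four in five of 99 counted reactions of the class show a correction from -0.8 kcal/mol to -0.5 kcal/mol, median -0.7 kcal/mol.

For a further reaction of the class: its electronic barrier less 0.7 kcal/mol, margin 0.2 kcal/mol: enough in at least four of five counted reactions.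

What the median correction gives here, 17.9 kcal/mol, misses the computed 17.8 kcal/mol by 0.1 kcal/mol: inside the margin.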